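`C[C:1](=[O:3])[CH:4]=[C:10]=[O:5].N#Cc1cccc([CH:2]=[O:8])c1>>C[C:1]1=[CH:4][C:10](=[O:5])[O:8][C@H:2](c2cccc(C#N)c2)[O:3]1`

`C[C:1](=[O:3])[CH:4]=[C:10]=[O:5].FC(F)[CH:2]=[O:8]>>C[C:1]1=[CH:4][C:10](=[O:5])[O:8][C@H:2](C(F)F)[O:3]1`

The pair shown is made of two reactions of a single class: from left to right as drawn, a [4+2] cycloaddition of an alpha-oxoketene with a carbonyl compound to a 1,3-dioxin-4-one each time.

Same in both reactions: the left-hand side holds the alpha-oxoketene `C[C:1](=[O:3])[CH:4]=[C:10]=[O:5]`, a chain running from the ketone carbon C1, which bears O3 and a methyl group, through C4 to the ketene carbon C10, which bears O5. Its partner is an aldehyde with C2 double-bonded to O8: `N#Cc1cccc([CH:2]=[O:8])c1` in the 3-cyanophenyl member, `[O:8]=[CH:2]C(F)F` in the difluoromethyl member. Each right-hand side is one molecule with a six-membered ring: `C[C:1]1=[CH:4][C:10](=[O:5])[O:8][C@H:2](c2cccc(C#N)c2)[O:3]1` in the 3-cyanophenyl member, `C[C:1]1=[CH:4][C:10](=[O:5])[O:8][C@H:2](C(F)F)[O:3]1` in the difluoromethyl member. Going round that ring: C1, C4, C10, O8, C2, O3. Two new bonds close it: O3-C2 forms and C10-O8 forms. No link between two atoms is gone. As drawn, C1-C4 rises to a double bond, while O3-C1, C4-C10 and C2-O8 each drop to a single bond.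

The changed group sits directly on C2, an atom whose bonds change, on both sides: on the aldehyde carbon at the left, on the ring carbon between O3 and O8 at the right. In the 3-cyanophenyl member, a benzene ring is attached to C2 through one of its carbons, and the cyano group sits further off, meta to that point. In the difluoromethyl member, a carbon bearing two fluorines and one hydrogen is bonded to C2.

Neither the kind of energy nor the medium changes: each number is an electronic reaction energy in the gas phase; a difference of 1.0 kcal/mol or less is too close to call; above that, the lower reaction energy is the more negative or less positive one; both reaction energies are defined alike: the difference between the separate, relaxed molecules of the two sides, with the left-hand side subtracted; at neither level is a structure relaxed again: reactants and products stand as optimised at B3LYP-D3(BJ)/def2-SVP.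

The reaction energies at B3LYP-D3(BJ)/def2-SVP are -29.5 kcal/mol (the 3-cyanophenyl member) and -36.6 kcal/mol (the difluoromethyl member); the difference comes to 7.1 kcal/mol, and the lower value belongs to the difluoromethyl member.

At B3LYP-D3(BJ)/def2-TZVP, -22.3 kcal/mol is computed as the reaction energy of the 3-cyanophenyl member, -28.7 kcal/mol as that of the difluoromethyl member; the two differ by 6.4 kcal/mol, with the difluoromethyl member the lower.

Run the difluoromethyl member's reaction forwards and the 3-cyanophenyl member's backwards, on paper: the energy of that exchange is the difluoromethyl member's reaction energy less the 3-cyanophenyl member's.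

The shifts from B3LYP-D3(BJ)/def2-SVP to B3LYP-D3(BJ)/def2-TZVP are +7.2 kcal/mol (the 3-cyanophenyl member) and +7.9 kcal/mol (the difluoromethyl member); the difference reads -7.1 kcal/mol at B3LYP-D3(BJ)/def2-SVP and -6.4 kcal/mol at B3LYP-D3(BJ)/def2-TZVP and so changes by 0.7 kcal/mol.

From 468 reactions of this class 824 pairs were formed and counted: this change of level shifts a reaction energy by 7.5 kcal/mol and the difference within a pair by 0.5 kcal/mol, median sizes; in eight pairs out of ten the difference changes by at most 1.0 kcal/mol; 551 pairs can be ranked at B3LYP-D3(BJ)/def2-SVP, and at B3LYP-D3(BJ)/def2-TZVP the ranking is unchanged in 502, reversed in none and lost, as too close, in 49; this pair was itself counted.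

Given a further pair from this class, no correction is applied: the difference at B3LYP-D3(BJ)/def2-SVP is taken over at B3LYP-D3(BJ)/def2-TZVP, and eight times out of ten that misses by 1.0 kcal/mol or less; of the 551 ranked pairs the ranking survives in 502; for a single reaction energy the median shift is 7.5 kcal/mol, two times the difference's 0.5 kcal/mol or more; what is measured is the change of level, not the error of either level.

For this pair the rule is off by 0.7 kcal/mol, a miss within the 1.0 kcal/mol that covers eight pairs in ten; at B3LYP-D3(BJ)/def2-SVP as at B3LYP-D3(BJ)/def2-TZVP, the lower reaction energy belongs to the difluoromethyl member.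

How often such an estimate holds was counted on some computed cases of the class; for further cases it may hold less often.

B3LYP-D3(BJ)/def2-TZVP puts the reaction energy too high: on the same geometries ωB97M-V/def2-TZVP gives -28.7 kcal/mol for the 3-cyanophenyl member.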